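`COc1ccc([CH:3]=[N+:2]=[N-:7])cc1.FC(F)(F)C[C:4]#[CH:8]`

We have two bonds to make on this board, C3-C4 and N7-C8, and the step that makes them is `COc1ccc([CH:3]=[N+:2]=[N-:7])cc1.FC(F)(F)C[C:4]#[CH:8]>>COc1ccc([C@@H:3]2[N:2]=[N:7][CH:8]=[C:4]2CC(F)(F)F)cc1`. As drawn, no bond breaks outright. Let us read the left side slowly. C3 carries a hydrogen and the methoxyphenyl ring, and it is double-bonded to N2, which is double-bonded in turn to N7, the end of the chain. In the other molecule C4 and C8 are triply bonded; C8 carries a hydrogen, and C4 carries a methylene with the trifluoromethyl group on it. Now the right side. C3 is joined to N2 and to C4, N7 is joined to N2 and to C8, and C8 is joined to C4. C3-N2 drops to a single bond. C4-C8 drops to a double bond.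

The step drawn here, read from left to right, is a 1,3-dipolar cycloaddition of a diazo compound to an alkyne.

At the saddle point the reacting atoms form a ring of five atoms. We locate that saddle point, and the minima on both sides, by optimising at B3LYP-D3(BJ)/def2-SVP. Every other level on the board is a single point on those structures. Two things are open. How high is the climb to that saddle point? And how far does the number for it differ from level to level, for this one step?

Before any number, we fix how we count: unless something else is named, an energy here is an electronic energy at B3LYP-D3(BJ)/def2-SVP in the gas phase and a barrier is counted from the separated molecules.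

We take the three single-point levels one after another, and we write down each shift ahead of any barrier. For the first of them, set against B3LYP-D3(BJ)/def2-SVP, M06-2X/6-31G(d)//B3LYP-D3(BJ)/def2-SVP raises the barrier, counted from the separated molecules, by 2.4 kcal/mol; both barriers are in electronic energy in the gas phase. For the second, set against B3LYP-D3(BJ)/def2-SVP, ωB97M-V/def2-TZVP//B3LYP-D3(BJ)/def2-SVP raises the barrier, counted from the separated molecules, by 4.6 kcal/mol; both barriers are in electronic energy in the gas phase. And for the third, set against B3LYP-D3(BJ)/def2-SVP, ωB97X-D/def2-TZVP//B3LYP-D3(BJ)/def2-SVP raises the barrier, counted from the separated molecules, by 7.0 kcal/mol; both barriers are in electronic energy in the gas phase.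

Now the barriers themselves, in the order we have just used, with the optimising level at the head of the column. In the calculation, the saddle point of our step carries a 9.3 kcal/mol barrier at B3LYP-D3(BJ)/def2-SVP in the gas phase, in electronic energy, above the separated molecules. The first single point carries an 11.7 kcal/mol barrier at M06-2X/6-31G(d)//B3LYP-D3(BJ)/def2-SVP in the gas phase, in electronic energy, above the separated molecules. The second has a 13.9 kcal/mol barrier at ωB97M-V/def2-TZVP//B3LYP-D3(BJ)/def2-SVP in the gas phase, in electronic energy, above the separated molecules. The third has a 16.3 kcal/mol barrier at ωB97X-D/def2-TZVP//B3LYP-D3(BJ)/def2-SVP in the gas phase, in electronic energy, above the separated molecules.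

That leaves the far end of the path. How much energy lies between the two sides of the drawing, once C3-C4 and N7-C8 are made? The calculation gives the step a -52.9 kcal/mol reaction energy at B3LYP-D3(BJ)/def2-SVP in the gas phase, in electronic energy, between the separate, relaxed molecules of the two sides. The first single point gives a -58.4 kcal/mol reaction energy at M06-2X/6-31G(d)//B3LYP-D3(BJ)/def2-SVP in the gas phase, in electronic energy, between the separate, relaxed molecules of the two sides. The second has a -55.6 kcal/mol reaction energy at ωB97M-V/def2-TZVP//B3LYP-D3(BJ)/def2-SVP in the gas phase, in electronic energy, between the separate, relaxed molecules of the two sides. The third has a -53.8 kcal/mol reaction energy at ωB97X-D/def2-TZVP//B3LYP-D3(BJ)/def2-SVP in the gas phase, in electronic energy, between the separate, relaxed molecules of the two sides.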